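The ring of atoms in which the bonds change is the thing to settle at the start, and the reaction as drawn supplies it: `CC(=O)[CH:7]=[N+:3]=[N-:5].Fc1cc(F)cc(C[C:6]#[CH:8])c1>>CC(=O)[C@@H:7]1[N:3]=[N:5][C:6](Cc2cc(F)cc(F)c2)=[CH:8]1`. At the saddle point the reacting atoms C7, N3, N5, C6 and C8 form a ring of five atoms. New bonds form at C7-C8 and N5-C6. C7-N3 drops to a single bond. C8-C6 is a triple bond on the left of the arrow and a double bond on the right. The step drawn here, read from left to right, is a 1,3-dipolar cycloaddition of a diazo compound to an alkyne. The saddle point is s-trans: the carbonyl group on C7 has its oxygen on the side of its bond to C7 away from the double bond C7-N3.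

A drawing holds no energy, and a sceptic wants to know where each energy comes from. The saddle point and the minima on both sides were optimised at B3LYP-D3(BJ)/def2-SVP; every other level here is a single point on those geometries. Three questions stay open. How high is the barrier at each level? What is the reaction energy at each? How large is each shift against the level of the geometries?

What follows is electronic energy at B3LYP-D3(BJ)/def2-SVP in the gas phase, with each barrier counted from the separated molecules, wherever nothing else is named. Start with the geometries' own level: what is the height of the barrier there? The calculation gives a barrier that comes to 13.8 kcal/mol above the separated molecules, in electronic energy at B3LYP-D3(BJ)/def2-SVP in the gas phase. What separates the two ends of the step? Between them stands a reaction energy of -47.6 kcal/mol between the separate, relaxed molecules of the two sides, in electronic energy at B3LYP-D3(BJ)/def2-SVP in the gas phase.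

Each of these numbers belongs to its level, and a careful reader asks for the others one at a time. Take PBE0-D3(BJ)/def2-SVP, which keeps the basis set of the geometries' level. What does it give? This single point has a barrier that comes to 13.0 kcal/mol above the separated molecules, in electronic energy at PBE0-D3(BJ)/def2-SVP//B3LYP-D3(BJ)/def2-SVP in the gas phase. For the whole step it has a reaction energy of -56.2 kcal/mol between the separate, relaxed molecules of the two sides, in electronic energy at PBE0-D3(BJ)/def2-SVP//B3LYP-D3(BJ)/def2-SVP in the gas phase. With B3LYP-D3(BJ)/def2-SVP as the reference, PBE0-D3(BJ)/def2-SVP//B3LYP-D3(BJ)/def2-SVP moves the barrier, counted from the separated molecules, by no more than 0.8 kcal/mol, in electronic energy in the gas phase: the two values count as about the same.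

The next question goes to M06-2X/def2-TZVP: what do its single points yield? The step has a barrier that comes to 19.8 kcal/mol above the separated molecules, in electronic energy at M06-2X/def2-TZVP//B3LYP-D3(BJ)/def2-SVP in the gas phase. Its two ends are separated by a reaction energy of -44.1 kcal/mol between the separate, relaxed molecules of the two sides, in electronic energy at M06-2X/def2-TZVP//B3LYP-D3(BJ)/def2-SVP in the gas phase. With B3LYP-D3(BJ)/def2-SVP as the reference, M06-2X/def2-TZVP//B3LYP-D3(BJ)/def2-SVP gives a barrier, counted from the separated molecules, that is 6.0 kcal/mol higher, in electronic energy in the gas phase.

Two levels remain, ωB97X-D/def2-TZVP and ωB97X-D/6-311+G(d,p), one functional with two basis sets. What does each of them say? The former has a barrier that comes to 19.9 kcal/mol above the separated molecules, in electronic energy at ωB97X-D/def2-TZVP//B3LYP-D3(BJ)/def2-SVP in the gas phase. For the whole step it has a reaction energy of -47.9 kcal/mol between the separate, relaxed molecules of the two sides, in electronic energy at ωB97X-D/def2-TZVP//B3LYP-D3(BJ)/def2-SVP in the gas phase. With B3LYP-D3(BJ)/def2-SVP as the reference, ωB97X-D/def2-TZVP//B3LYP-D3(BJ)/def2-SVP gives a barrier, counted from the separated molecules, that is 6.1 kcal/mol higher, in electronic energy in the gas phase. The latter has a barrier that comes to 17.7 kcal/mol above the separated molecules, in electronic energy at ωB97X-D/6-311+G(d,p)//B3LYP-D3(BJ)/def2-SVP in the gas phase. Its value for the whole step is a reaction energy of -50.3 kcal/mol between the separate, relaxed molecules of the two sides, in electronic energy at ωB97X-D/6-311+G(d,p)//B3LYP-D3(BJ)/def2-SVP in the gas phase. With B3LYP-D3(BJ)/def2-SVP as the reference, ωB97X-D/6-311+G(d,p)//B3LYP-D3(BJ)/def2-SVP gives a barrier, counted from the separated molecules, that is 3.9 kcal/mol higher, in electronic energy in the gas phase.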